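What stands on the reacting atoms before anything is computed? In `[CH2-:6][N+:3]#[C:5]c1ccc([N+](=O)[O-])cc1` a para-nitrophenyl group sits on C5, while C6 is a methylene end with no substituent. The other molecule, `[CH:1]#[C:9]C1CC1`, is an alkyne with a hydrogen on C1 and the cyclopropyl group on C9. The reaction as drawn is `O=[N+]([O-])c1ccc([C:5]#[N+:3][CH2-:6])cc1.C1CC1[C:9]#[CH:1]>>O=[N+]([O-])c1ccc([C:5]2=[N:3][CH2:6][CH:1]=[C:9]2C2CC2)cc1`. Two bonds form, C5-C9 and C6-C1. The product `O=[N+]([O-])c1ccc([C:5]2=[N:3][CH2:6][CH:1]=[C:9]2C2CC2)cc1` holds a five-membered ring. The second member swaps one group: `[CH:1]#[C:9]COC` carries a methoxymethyl group on C9 in place of the cyclopropyl group, and the other molecule stays the same. What has been altered, then, is a group on C9, and C9 is itself an atom that gains a bond.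

What should that change do to the barrier? The forecaster expected C6 to attack C1 with C5-C9 trailing, and it reasoned that C9 would acquire some electron deficiency. The forecaster argued that a cyclopropyl group would stabilise such a deficiency through its bent ring bonds. The methoxymethyl group was thought to offer nothing of the kind, and its oxygen should pull inductively against any positive character at C9. The forecaster concluded that the cyclopropyl member would have the lower barrier, and it guessed a definite size for the gap.

Barriers are counted from the separated molecules; unless something else is named they are given in electronic energy, in the gas phase, at ωB97M-V/def2-TZVP//B3LYP-D3(BJ)/def2-SVP. The blind forecast that the cyclopropyl member would have the lower barrier does not hold: the barrier in electronic energy above the separated molecules at ωB97M-V/def2-TZVP//B3LYP-D3(BJ)/def2-SVP in the gas phase for the methoxymethyl member, 4.9 kcal/mol, is lower than that for the cyclopropyl member, 8.1 kcal/mol. Put as one figure, the barrier in electronic energy above the separated molecules at ωB97M-V/def2-TZVP//B3LYP-D3(BJ)/def2-SVP in the gas phase of the cyclopropyl member lies 3.2 kcal/mol above that of the methoxymethyl member. As for the size of that gap, the blind forecast of 1.5 kcal/mol for the gap by which the cyclopropyl member would lie below the other, both barriers taken in electronic energy above the separated molecules at ωB97M-V/def2-TZVP//B3LYP-D3(BJ)/def2-SVP in the gas phase, came out 4.7 kcal/mol too large.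

What has to be known next is how each transition state is built. Charges are IAO charges and bond orders are Wiberg bond orders in the IAO basis, at B3LYP-D3(BJ)/def2-SVP. The bond that touches the changed group is C5-C9, and its partner is C6-C1. How do the two compare within each member? At the transition state of the cyclopropyl member, C6-C1 and C5-C9 are about equally far along, and at the transition state of the methoxymethyl member, C6-C1 and C5-C9 are about equally far along. How far along the path does each member stand at that point? The transition state is early in both members. The two members are about the same in the mean share of their change in bond order that the two forming bonds have made, the charge on C6, the charge on C1 and the synchronicity, all at the transition state.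

Which atoms remain to ask about? C5 and C9 do, the two ends of the bond that touches the changed group. The charge on C5 at the transition state of the methoxymethyl member, 0.04 e, is more negative than that at the transition state of the cyclopropyl member, 0.07 e, and the charge on C9 at the transition state of the methoxymethyl member, -0.08 e, is more negative than that at the transition state of the cyclopropyl member, -0.05 e.

Where does the step end? The reaction energy in electronic energy between the separate, relaxed molecules of the two sides at ωB97M-V/def2-TZVP//B3LYP-D3(BJ)/def2-SVP in the gas phase for the methoxymethyl member, -98.7 kcal/mol, is lower than that for the cyclopropyl member, -96.7 kcal/mol.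

And at the level of the geometries themselves? The barrier in electronic energy above the separated molecules at B3LYP-D3(BJ)/def2-SVP in the gas phase for the cyclopropyl member, 5.1 kcal/mol, is higher than that for the methoxymethyl member, 2.0 kcal/mol.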